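The question: for the reaction `O1/C(c2cc([nH]c(c2C1=O)=O)C)=C\c1ccc(n1C[CH:3]=[CH2:9])CO.C1CC(CCC1)[C:7]#[N+:2][O-:5]>>C(=C1/OC(c2c([nH]c(cc21)C)=O)=O)/c1n(C[C@H:3]2[O:5][N:2]=[C:7](C3CCCCC3)[CH2:9]2)c(CO)cc1`, which bonds change, how far have they changed at the saddle point, and how high does the barrier lie?

In the cyclohexyl nitrile oxide, C7 carries the cyclohexyl ring and a triple bond to N2. N2 bears a positive formal charge and is bonded to O5, which bears a negative formal charge. In the substrate, C9 is the terminal methylene carbon of the alkene, and C3 carries one hydrogen and a methylene group bonded to a ring nitrogen. As drawn, the step is a cycloaddition of a nitrile oxide to a terminal alkene.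

Comparing the two sides as drawn, C9-C7 and C3-O5 form. C9-C3 becomes a single bond, and C7-N2 is a double bond in the product. The product holds a new five-membered ring, with an oxygen and a nitrogen as neighbours.

This leaves several questions open. How long are the forming bonds at the saddle point? Which of them has the higher bond order? How much bonding remains in the bonds of the reactants? Which partner gives electrons? OrbMol v2 (a neural network potential) gave both energies and geometries. The potential stands in for ωB97M-V with def2-TZVPD. A small network trained on similar steps at the potential's target DFT level corrected geometries and energies alike.

The optimised structure has 2.15 Å for C9-C7 and 2.24 Å for C3-O5 in the transition state. The calculation places C9-C7 at 1.51 Å at the path's product end and C3-O5 at 1.45 Å in the path's last minimum.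

GFN2-xTB yielded charges and Wiberg bond orders. The forming bonds carry a C9-C7 bond order of 0.29 at the saddle and a C3-O5 bond order of 0.21. The alkene and the nitrile oxide group show a C9-C3 bond order of 1.66, a C7-N2 bond order of 2.10 and an N2-O5 bond order of 1.34.

As for the electrons, the substrate has given up electron density at the transition state, and the cyclohexyl nitrile oxide has taken up electron density at the saddle point.

The energies remain. Numbers mean gas-phase electronic energy, measured from the partners' complex.

How large is the barrier? The computation returns a barrier of 19.2 kcal/mol. The barrier starts from one conformer and arrangement of the partners, and a lower one may exist.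

And what separates the two sides in energy? The step comes out with an energy of reaction of -40.6 kcal/mol from start to end of the path.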